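The first reaction is drawn as `C[C:14](=[CH2:5])[CH:13]1N[CH:11]1N.[H][H]>>C[C:14]([CH3:5])=[CH:13]N[CH2:11]N`, and the second reaction as `C[C:6](O)=[O:4].C/[CH:10]=[CH:12]/O>>C[C:6]1(O)[O:4][CH:10](C)[CH:12]1O`. When hydrogen opens the amino-bearing three-membered nitrogen ring and acetic acid adds across an enol to close a four-membered oxygen ring, how do the two barriers stand against each other in electronic energy, and how in free energy?

I read drawings like these as bookkeeping, atom by atom, and I start with the ring compound of the first reaction. Its ring holds two carbons and a nitrogen, and that nitrogen carries a hydrogen. C11 is the ring carbon with the amino group on it. C13 is the other ring carbon, and it carries a short side chain through C14. That side chain is simple: C14 holds a methyl group and is double-bonded to the terminal methylene carbon C5. The partner is plain hydrogen, Ha-Hb, a reagent with a single bond to its name.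

Now read across the arrow. C11-Ha forms, and C5-Hb forms. Ha-Hb breaks. C11-C13 breaks, and that opens the ring. C5-C14 drops to a single bond, and C14-C13 rises to a double bond. The carbon-carbon double bond has therefore moved one position along the chain. C5 ends up as a methyl group, the partner of the methyl group that C14 had from the start. C13 is now an alkene carbon bonded straight to the former ring nitrogen. C11 has become a methylene carbon sitting between the two nitrogens. The product is an open chain with no ring left in it, and both nitrogens are still there. At the transition state the reacting atoms form a ring of six atoms: Ha, Hb, C5, C14, C13 and C11.

The second reaction starts from acetic acid. Its carbonyl carbon C6 bears a methyl group and a hydroxyl group, and its carbonyl oxygen is O4. The partner is an enol, with C10 and C12 joined by a double bond. C10 bears a methyl group, and C12 bears a hydroxyl group.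

Across this arrow, C6-C12 forms and O4-C10 forms. C6-O4 drops to a single bond, and C12-C10 drops to a single bond. No bond breaks in this drawing, and no hydrogen changes its place. At the transition state the reacting atoms form a ring of four atoms: C6, O4, C10 and C12. The same four atoms make up the ring of the product, which holds three carbons and an oxygen. C6 now carries its methyl group and its hydroxyl group on a ring carbon. C10 keeps its methyl group, and C12 keeps its hydroxyl group. Both starting double bonds are gone, and the product has no double bond anywhere.

Now put the two drawings next to each other. Each reaction makes two new bonds. Each product holds five carbons, with two nitrogens in the first product and three oxygens in the second product. The first reaction opens a ring and ends with a carbon-carbon double bond, and the second reaction closes a ring from two double bonds. Side by side on the page, one or more of the bonds that form or break in the first reaction end at a hydrogen atom, in the second reaction none does; both start from two molecules and end as one; the two are paired because their electronic barriers lie within 5.0 kcal/mol, their heavy atoms within three, they share no molecule and are not of one class.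

The level is ωB97M-V/def2-TZVP on geometries from B3LYP-D3(BJ)/def2-SVP in the gas phase throughout; each barrier is counted from the separated molecules. A frequency calculation at B3LYP-D3(BJ)/def2-SVP gives the zero-point and thermal terms; the temperature is 298.15 K.

The barrier of the first reaction, kind by kind, in kcal/mol: 63.5 (electronic energy), 65.1 (with zero-point energy), 63.3 (enthalpy), 72.2 (free energy, harmonic, 1 atm), 70.2 (free energy, low modes after Grimme, 1 M).

The barrier of the second reaction, kind by kind, in kcal/mol: 64.5 (electronic energy), 64.5 (with zero-point energy), 63.8 (enthalpy), 77.5 (free energy, harmonic, 1 atm), 75.5 (free energy, low modes after Grimme, 1 M).

From 1 atm to 1 M both free-energy barriers fall by 1.9 kcal/mol at 298.15 K (RT ln 24.46): in each reaction two molecules become one saddle point. The low modes' treatment after Grimme moves the first reaction's barrier by -0.1 and the second's by -0.1 kcal/mol in the last step, apart from the standard state.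

In electronic energy the two barriers lie within 1.0 kcal/mol of each other; in free energy (low modes after Grimme, 1 M) the second reaction's is the higher by 5.3 kcal/mol. Zero-point energy gives +1.6, the step to enthalpy -1.1, the step to free energy -4.8 and the last step 0.0 kcal/mol to the first reaction's barrier less the second's: in sum -4.3 kcal/mol, from -1.0 kcal/mol in electronic energy to -5.3 kcal/mol in free energy (low modes after Grimme, 1 M); a plus raises the first reaction's barrier against the second's. Of the four steps the step to free energy moves the gap most; in 42 of every 100 pairs of this kind (a hydrogen at the changing bonds in one reaction alone; both from two molecules to one) chosen as this one is, computed alike, in which one step leads at all, the same step leads; what the step to free energy gives, zero-point energy takes back in part. From enthalpy to free energy (harmonic, 1 atm) the second reaction's barrier shifts by +13.7 and the first reaction's by +8.9 kcal/mol; 4.8 kcal/mol lies between the two steps, and the higher one is the second reaction's. The first reaction: translation +8.4, rotation +0.9, vibrations -0.4 kcal/mol: together the step of +8.9 kcal/mol from enthalpy to free energy (harmonic, 1 atm). The second reaction: translation +10.7, rotation +5.8, vibrations -2.8 kcal/mol: together the step of +13.7 kcal/mol from enthalpy to free energy (harmonic, 1 atm). From the motion of whole molecules (translation and rotation) come 7.2 kcal/mol between the two steps, and 2.4 kcal/mol of that is taken back by the vibrations; in 82 of 100 pairs of this kind in which this step leads the larger of the two differences comes from the motion of whole molecules. In this pair the two zero-point steps stand the other way round; in 67 of 100 pairs of this kind the zero-point step is the lower where a hydrogen is among the atoms whose bonds form or break; this share is counted over all pairs of the kind, and asks only which zero-point step is the lower.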